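Look at what sits at the two ends of the chain in this step: `O=[C:2]=[CH:9]/[CH:5]=[CH:6]\[CH:7]=[CH:4]\C1CCC1>>O=[C:2]1[CH:9]=[CH:5][CH:6]=[CH:7][C@H:4]1C1CCC1`. C2 is the ketene carbon: it carries the oxygen and is double-bonded to C9, which bears one hydrogen. C4 stands at the other end of the chain: it carries one hydrogen and the cyclobutyl group, and it is double-bonded to C7. Between C9 and C7 you see C5 and C6, joined by a double bond, with a hydrogen on each.

What has to happen? Compare the two sides. C2-C4 forms, and that closes a six-membered ring of C2, C9, C5, C6, C7 and C4. The oxygen stays on C2, and the cyclobutyl group stays on C4, which is now a ring carbon. Along the chain, C2-C9 drops to a single bond, C5-C6 drops to a single bond and C7-C4 drops to a single bond, while C9-C5 rises to a double bond and C6-C7 rises to a double bond. The step drawn here, read from left to right, is a six-electron ring closure of a dienylketene to a cyclohexa-2,4-dienone.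

The saddle point of this step and the minima on both sides were optimised at B3LYP-D3(BJ)/def2-SVP, and the other levels you meet today are single points on those geometries. What happens to the barrier when you change the level and leave the structures as they are? And how high is it at each level? Take one convention with you first: unless something else is named, an energy here is an electronic energy at B3LYP-D3(BJ)/def2-SVP in the gas phase and a barrier is counted from the minimum at the reactant end of the path.

What does a new functional on the same basis set do? From B3LYP-D3(BJ)/def2-SVP to PBE0-D3(BJ)/def2-SVP//B3LYP-D3(BJ)/def2-SVP the barrier, counted from the minimum at the reactant end of the path, moves by 0.9 kcal/mol: the two values count as about the same; both barriers are in electronic energy in the gas phase. Now the level with a new functional and a new basis set. From B3LYP-D3(BJ)/def2-SVP to ωB97X-D/def2-TZVP//B3LYP-D3(BJ)/def2-SVP the barrier, counted from the minimum at the reactant end of the path, rises by 4.3 kcal/mol; both barriers are in electronic energy in the gas phase.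

Those were the shifts; how high is the saddle point itself? The barrier in electronic energy above the minimum at the reactant end of the path in the gas phase, always with the saddle point and the minima on both sides as optimised at B3LYP-D3(BJ)/def2-SVP, comes to 6.0 kcal/mol at B3LYP-D3(BJ)/def2-SVP, 5.1 kcal/mol at PBE0-D3(BJ)/def2-SVP and 10.3 kcal/mol at ωB97X-D/def2-TZVP.

Now turn to the other end of the path, the ring ketone `O=C1C=CC=C[C@H]1C1CCC1`. Where does its minimum lie relative to the open chain? The calculation gives a reaction energy of -27.2 kcal/mol at B3LYP-D3(BJ)/def2-SVP in the gas phase, in electronic energy, between the minima at the two ends of the path. Next to that you have a reaction energy of -30.9 kcal/mol at PBE0-D3(BJ)/def2-SVP//B3LYP-D3(BJ)/def2-SVP in the gas phase, in electronic energy, between the minima at the two ends of the path. The third level you have met gives a reaction energy of -27.0 kcal/mol at ωB97X-D/def2-TZVP//B3LYP-D3(BJ)/def2-SVP in the gas phase, in electronic energy, between the minima at the two ends of the path.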